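`c12C=[C:7](S(c2cccc1Br)(=O)=O)[C:3]([NH:4][c:1]1cc(cc[cH:6]1)Cl)=[O:2]`

Start with what holds still: every bond stays put on both sides of this step. A sulfonyl sulfur sits in a five-membered ring fused to a benzene ring that carries bromine, and C7 of that five-membered ring is bonded to the sulfur and to the amide carbon C3. Across the amide, N4 bears H4 and a benzene ring with a chlorine, attached through C1. Here is the molecule with its atom labels: `c12C=[C:7](S(c2cccc1Br)(=O)=O)[C:3]([NH:4][c:1]1cc(cc[cH:6]1)Cl)=[O:2]`. The moving part is C3-N4, the link between the carbonyl carbon and the nitrogen. The step is a turn about the bond from carbon to nitrogen of an N-aryl amide. Keep an eye on three atoms throughout these notes: O2 on C3, and H4 and C1 on N4. Both geometries and energies were produced by the neural network potential OrbMol v2.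

The forecaster read the start as the less favoured cis-type amide, with H4 beside O2 and the aryl ring facing C7 and its ring. The finish turned the N4 hydrogen toward the sulfonyl group, where a six-membered hydrogen bond to a sulfonyl oxygen looked available, and in the gas phase that contact seemed likely to pull the end well below the start. The forecaster then weighed the barrier: the aryl ring and its chloro substituent drew on the nitrogen lone pair and weakened the amide double-bond character, while the electron-poor vinyl sulfone on C3 demanded more donation from nitrogen and pushed the other way. Crowding between the aryl ring and the C7 side seemed to destabilise the start, which shaved the climb further. On balance the forecaster committed to a barrier below that of an ordinary secondary amide. At the saddle the nitrogen lone pair was expected to leave conjugation with the carbonyl, and N4 to pyramidalise. The forecaster therefore had C3-N4 stretching, though stopping a little short of a pure single bond, with the aryl group still on nitrogen and the carbon still trigonal.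

Now the calculation. Numbers mean gas-phase electronic energy, measured from the first minimum. The step takes a climb of 11.3 kcal/mol to the saddle point. The path started from one starting conformer. The end lies at -0.6 kcal/mol against the start, which counts as level. With this potential, that is higher than the forecaster's guess of an end well below the start. The guess of 14.0 kcal/mol for the barrier turned out 2.7 kcal/mol too high.

On to the geometry, atom by atom. Which group keeps O2 company? The side of O2 is held by H4 at the outset and by C1 at the finish. Two torsions track that handover. The dihedral angle O2-C3-N4-H4 goes from about 5° through 71° at the top to about 175°, and the torsion angle O2-C3-N4-C1 goes from about -165° at the outset to -61° at the top and to about 0° at the finish. At the top H4 and C1 straddle the carbonyl plane and lean toward O2. What does the axis do while this happens? C3-N4 is 1.37 Å at the outset, 1.44 Å at the top and 1.37 Å at the finish. For the axis at the transition state the forecast came to 1.43 Å, 0.01 Å too short. Check the carbonyl and the nitrogen as well. C3-O2 moves from 1.21 Å through 1.20 Å at the top to 1.21 Å. The angle sum at N4 goes from 359° at the outset to about 340° at the top and to 360° at the finish. The axis has company in this motion. The group joined through N4-C1 turns as well, and the departure from flat about N4-C1 is about 45° at the outset, about 30° at the top and about 0° at the finish. The group joined through C3-C7 turns as well. Last, the fine print. The potential approximates ωB97M-V in def2-TZVPD. Keep that in the margin beside every figure above. Just one of the two ways over the top was followed.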